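The question is how high the barrier of the step `CC[C:1]([CH:6]=[CH2:4])=[CH2:7].O=C[C:2](F)=[CH2:8]>>CC[C:1]1=[CH:6][CH2:4][C@:2](F)(C=O)[CH2:8][CH2:7]1` lies, and what its transition state looks like.

The forecaster could see the structures, the bonds that change, the level and the medium; it could see no number of the calculation. The step drawn here, read from left to right, is a Diels-Alder reaction. Partner A is `[CH2:4]=[CH:6][C:1](=[CH2:7])CC`, which bears C1, C4, C6 and C7, and partner B is `[CH2:8]=[C:2](F)C=O`, which bears C2 and C8.

The drawing settles the connections. In partner A, C1 carries an ethyl group and is joined to C6 and C7, and C6 is joined to C4. C4 and C7 are the methylene ends of the diene. In partner B, C2 carries a fluorine and a formyl group, and C8 is a methylene end with no substituent. C4-C2 and C7-C8 are the new bonds, so a six-membered ring closes. C4-C2 joins a methylene end to the substituted C2, and C7-C8 joins two methylene ends. In the drawn product C6-C1 rises to a double bond, while C4-C6, C1-C7 and C2-C8 each drop to a single bond. C2 ends as a ring carbon that bears both the fluorine and the formyl group.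

The forecaster reasoned that the ethyl group on C1 pushed electron density toward C7 and made that end the more nucleophilic one. It judged that the unsubstituted C8 was the electrophilic carbon of the alkene. The forecaster expected the bond between these two methylene carbons to have the best orbital match and to be the shorter one at the transition state. It also expected C4-C2 to trail considerably because that bond had to form at a carbon carrying a fluorine and a formyl group. The forecaster thought that the ethyl group and the formyl group would normally keep the barrier down. It thought that the fluorine on C2 would push the barrier back up by dampening the electrophilicity of the alkene and adding resistance at C2. The forecaster concluded that the transition state would lie early since the shorter bond should still be long and the other should have hardly begun.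

The computed transition state is endo, with the formyl group as the reference group, and s-cis at the carbonyl group on C2. The reacting atoms form a ring of six atoms there.

The geometry comes next. The optimised structure has a C7-C8 distance of 2.06 Å at the transition state. The forecast of 2.15 Å for C7-C8 proved 0.09 Å too long, which counts as a hit. At the fluorine-bearing carbon the same structure has a C4-C2 distance of 2.58 Å. The forecast of 2.55 Å for C4-C2 proved 0.03 Å too short, which counts as a hit. For scale, the calculation places the new bonds at a C7-C8 distance of 1.54 Å at the product end of the path and a C4-C2 distance of 1.55 Å.

How far have the bonds come at this point? By bond order is meant the Wiberg bond order in the IAO basis, by charge the IAO charge, at B3LYP-D3(BJ)/def2-SVP. The saddle point carries a C7-C8 bond order of 0.47 at the transition state and a C4-C2 bond order of 0.18. Among the bonds of the two partners, the same structure has a C6-C1 bond order of 1.31, a C4-C6 bond order of 1.62 and a C1-C7 bond order of 1.42. The alkene bond of partner B stands at a C2-C8 bond order of 1.41. C7-C8 stands at 46% of its change in bond order, and C4-C2 stands at 18% of its change in bond order. The two forming bonds have made 32% of their change in bond order on average. The blind forecast that the transition state would be early holds: this is an early transition state. Along the path the bonds change in one stage. Along the path C7-C8 changes before C4-C2. Between the molecules, partner A has given up 0.15 e of charge at the transition state, and partner B has taken up 0.15 e of charge at the transition state.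

The energies remain to be settled. The level is ωB97M-V/def2-TZVP//B3LYP-D3(BJ)/def2-SVP in the gas phase, the energies are given in electronic energy and a barrier is counted from the separated molecules, unless something else is named. Partner A brings the HOMO of partner A at -6.4 eV at B3LYP-D3(BJ)/def2-SVP, and partner B brings the LUMO of partner B at -2.3 eV at B3LYP-D3(BJ)/def2-SVP. The gap from the HOMO of partner A to the LUMO of partner B at B3LYP-D3(BJ)/def2-SVP, 4.1 eV, is smaller than the gap from the HOMO of partner B to the LUMO of partner A at B3LYP-D3(BJ)/def2-SVP, 6.9 eV. Between the two ends of the step the calculation places a reaction energy of -50.3 kcal/mol in electronic energy between the separate, relaxed molecules of the two sides at ωB97M-V/def2-TZVP//B3LYP-D3(BJ)/def2-SVP in the gas phase. For the climb itself the computed answer is a 16.1 kcal/mol barrier in electronic energy above the separated molecules at ωB97M-V/def2-TZVP//B3LYP-D3(BJ)/def2-SVP in the gas phase. The blind forecast of 16.0 kcal/mol for the barrier in electronic energy above the separated molecules at ωB97M-V/def2-TZVP//B3LYP-D3(BJ)/def2-SVP in the gas phase proved 0.1 kcal/mol too low, which counts as a hit.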